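Which bonds have to be made and broken, and between which labelled atoms, in the step `COC(=O)[CH:2]=[N+:9]=[N-:3].C[N:8]=[CH2:4]>>COC(=O)[C@@H:2]1[N:9]=[N:3][N:8](C)[CH2:4]1`? The step drawn here, read from left to right, is a 1,3-dipolar cycloaddition of a diazo compound to an imine.

The bonds to be made are C2-C4 and N3-N8, and both are new on the product side. No bond is drawn as breaking outright, and no atom leaves either molecule. C2-N9 drops to a single bond, and C4-N8 drops to a single bond as well.

The left-hand molecule, `COC(=O)[CH:2]=[N+:9]=[N-:3]`, is the diazo compound: a chain of C2, N9 and N3, with a formal plus charge on N9 and a formal minus charge on N3. The right-hand molecule, `[CH2:4]=[N:8]C`, is the imine, in which C4 and N8 are joined by the double bond. The product, `COC(=O)[C@H:2]1[CH2:4][N:8](C)[N:3]=[N:9]1`, is a five-membered ring of C2, N9, N3, N8 and C4, and it carries no formal charges.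

C2 bears the methyl ester group and one hydrogen, and the product is drawn with a defined configuration at this carbon. C4 is a methylene end with two hydrogens. N8 bears a methyl group. N3 carries no substituent.

Reaction energies are differences between the separate, relaxed molecules of the two sides; only the level of the energy changes: the geometries are those of B3LYP-D3(BJ)/def2-SVP; the energies are electronic, in the gas phase. At M06-2X/def2-TZVP this step's reaction energy is -21.8 kcal/mol; at ωB97M-V/def2-TZVP it is -25.2 kcal/mol; the shift is -3.4 kcal/mol. For this class (68 counted steps), the shift has its median at -3.7 kcal/mol; -4.2 kcal/mol to -2.9 kcal/mol holds eight of ten; this step is among those counted and lies inside that span. With a further step of this class in hand, the estimate of the reaction energy at ωB97M-V/def2-TZVP is the value at M06-2X/def2-TZVP less 3.7 kcal/mol, allowing 0.8 kcal/mol, that span's farthest reach from its median; the margin tells how well the one level can stand in for the other in this class, not how accurate either is. For this step the rule yields -21.8 kcal/mol less 3.7 kcal/mol, that is -25.5 kcal/mol; at ωB97M-V/def2-TZVP the calculation gives -25.2 kcal/mol; the difference, 0.3 kcal/mol, is inside the margin.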